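`C[Si](C)(C)C[C@H:6]1[C:8](C)=[CH:4][S:7]1>>C[Si](C)(C)C/[CH:6]=[C:8](\C)[CH:4]=[S:7]`

`CC(C)O[C@@H:6]1[C:8](C)=[CH:4][S:7]1>>CC(C)O/[CH:6]=[C:8](\C)[CH:4]=[S:7]`

Taken from left to right as drawn, each of the two reactions is a four-electron ring opening of a 2H-thiete.

Both reactions share one skeleton. On the left-hand side of the (trimethylsilyl)methyl member and of the isopropoxy member stands a four-membered ring of one sulfur atom and three carbon atoms, with one double bond in the ring and a methyl group on one of the two doubly bonded carbons. On the right-hand side of each stands an open chain ending in a carbon-sulfur double bond. In both members, S7-C6 breaks and the ring opens there. C4-C8 drops to a single bond. S7-C4 rises to a double bond, and C8-C6 rises to a double bond. The one group changed from member to member sits on C6, an atom whose bonds change, on both sides of each reaction. On the left-hand side, C6 is the saturated ring carbon bonded to S7; on the right-hand side, it is a doubly bonded carbon of the chain. In the (trimethylsilyl)methyl member, a methylene carbon joins the group to C6 and carries the silicon atom with its three methyl groups. In the isopropoxy member, an oxygen atom joins the group to C6 and carries the isopropyl group.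

Reactants and products keep the structures optimised at B3LYP-D3(BJ)/def2-SVP, at whichever level their energy is computed; lower means further towards the negative; at 1.0 kcal/mol or less apart, two reaction energies are too close to call; for both members the reaction energy is taken between the reactant and the product, each at its lowest located minimum, right-hand side less left-hand side; only the level changes; the reaction energies stay electronic and in the gas phase.

The (trimethylsilyl)methyl member's reaction energy at B3LYP-D3(BJ)/def2-SVP amounts to -11.7 kcal/mol, the isopropoxy member's to -15.8 kcal/mol: the isopropoxy member is lower in reaction energy by 4.1 kcal/mol.

Taken at ωB97M-V/def2-TZVP, the reaction energy is -6.9 kcal/mol in the (trimethylsilyl)methyl member's case and -9.6 kcal/mol in the isopropoxy member's; the difference comes to 2.7 kcal/mol, and the lower value belongs to the isopropoxy member.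

On paper, the isopropoxy member's reaction forwards and the (trimethylsilyl)methyl member's backwards add up to an exchange, whose energy is the isopropoxy member's reaction energy less the (trimethylsilyl)methyl member's.

As the level changes, the (trimethylsilyl)methyl member's reaction energy shifts by +4.8 kcal/mol, the isopropoxy member's by +6.2 kcal/mol: the difference goes from -4.1 kcal/mol to -2.7 kcal/mol, a change of 1.4 kcal/mol.

Within the class (120 counted pairs from 97 reactions), one reaction energy shifts by 6.0 kcal/mol and a pair's difference by 1.1 kcal/mol (median sizes); in eight pairs out of ten the difference changes by 1.8 kcal/mol at most; 87 pairs can be ranked at B3LYP-D3(BJ)/def2-SVP, and at ωB97M-V/def2-TZVP the ranking is unchanged in 77, reversed in none and lost, as too close, in 10; this pair is one of the pairs counted for the class.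

If a further pair from the class is to be judged, estimate the difference at ωB97M-V/def2-TZVP by the one at B3LYP-D3(BJ)/def2-SVP; eight times out of ten the two lie within 1.8 kcal/mol; in 77 of the 87 ranked pairs the lower member stays the same; single reaction energies are shifted at least twice as much, 6.0 kcal/mol against 1.1 kcal/mol in the median; whether either level is right in itself, these counts do not say.

For this pair the rule is off by 1.4 kcal/mol, a miss within the 1.8 kcal/mol that covers eight pairs in ten; the isopropoxy member stays the lower member, at B3LYP-D3(BJ)/def2-SVP and at ωB97M-V/def2-TZVP.

How often such an estimate holds was counted on some computed cases of the class; for further cases it may hold less often.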